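Start with the groups on the reacting atoms, reading them off `C[N+:8](C)([O-:6])[CH2:4]/[CH:9]=[CH:2]/CC#N>>C[N:8](C)[O:6][C@@H:2](CC#N)[CH:9]=[CH2:4]`. N8 is a quaternary nitrogen with a formal plus charge, and it carries two methyl groups, the oxygen O6 and the methylene carbon C4. O6 is bonded to N8 alone and has a formal minus charge. C4 bears two hydrogens and is joined to C9, and C9 is double-bonded to C2. C9 and C2 each have one hydrogen, and the remaining substituent on C2 is a methylene that ends in the cyano group.

As drawn, from left to right, this step is a [2,3]-Meisenheimer rearrangement of an allylic amine oxide.

In the reactant O6 and C2 are separate atoms, linked only through the chain that runs over N8, C4 and C9. C2-O6 forms. C4-N8 breaks, which takes the three-carbon unit off the nitrogen. C2-C9 drops to a single bond, and C9-C4 rises to a double bond. In the product `[CH2:4]=[CH:9][C@H:2](CC#N)[O:6][N:8](C)C`, C2 is a stereocentre bearing O6, a hydrogen, C9 and the methylene of the cyano group. C4 is now a terminal alkene carbon, and N8, bonded to O6 and its two methyl groups, carries no formal charge.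

Harmonic frequencies, geometries and energies all come from B3LYP-D3(BJ)/def2-SVP; an ideal gas, 1 atm, 298.15 K; both barriers are heights above the reactant at its lowest located minimum; throughout this class one molecule passes through the saddle point.

To reach a free energy of activation the electronic barrier is corrected for zero-point energy, for thermal enthalpy and, through minus the temperature times its change, for entropy.

This step's barrier is 9.6 kcal/mol in electronic energy and 8.4 kcal/mol in free energy: a correction of -1.2 kcal/mol.

A median correction of -1.2 kcal/mol comes from 91 counted steps of the class; the range -2.1 kcal/mol to -0.3 kcal/mol covers four of five; the step told here lies inside that range.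

Expect a further step's barrier in free energy to be its electronic barrier less 1.2 kcal/mol, with a margin of 0.9 kcal/mol, as in at least four of five counted steps of the class.

On this step the rule predicts 8.4 kcal/mol, the calculation finds 8.4 kcal/mol, 0.0 kcal/mol away, inside the margin. On the same geometries the more reliable ωB97M-V/def2-TZVP gives this step an electronic barrier of 19.8 kcal/mol.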